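Which two bonds have to break here, and which two have to gain double-bond character? Read the labels off the drawn step: `C[Si](C)(C)[C@@:8]1(C)[CH2:9][C:1](=O)[O:4]1>>C[Si](C)(C)[C:8](C)=[O:4].O=[C:1]=[CH2:9]`. As drawn, from left to right, this step is a [2+2] cycloreversion of a beta-lactone to a ketene and a carbonyl compound.

What do you find on the left? You have one molecule, the beta-lactone `C[C@:8]1([Si](C)(C)C)[CH2:9][C:1](=O)[O:4]1`, whose four-membered ring is made of C8, C9, C1 and O4. C1 is its carbonyl carbon: it carries a double-bonded oxygen outside the ring and a single bond to O4. C9 is a methylene carbon between C1 and C8. C8 bears a methyl group and a trimethylsilyl group beside its ring bonds to O4 and C9. Those are four different partners, and C8 is the one stereocentre of the molecule.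

And on the right? You have two molecules. The first is acetyltrimethylsilane, `C[C:8](=[O:4])[Si](C)(C)C`, with O4 as its carbonyl oxygen on C8. The second is ketene, `[CH2:9]=[C:1]=O`, with C1 as its central carbon and C9 as its methylene end.

Which bonds are gone? C9-C8 breaks, and O4-C1 breaks. What is new on the product side? C9-C1 rises to a double bond, and C8-O4 rises to a double bond. In the silane, C8 has three partners and is a stereocentre no longer.

Each reaction energy is taken between the separate, relaxed molecules of the two sides; the geometries come from B3LYP-D3(BJ)/def2-SVP and stay the same at both levels; the comparison is of electronic energies in the gas phase. At B3LYP-D3(BJ)/def2-SVP this step's reaction energy is 32.7 kcal/mol; at ωB97M-V/def2-TZVP it is 33.0 kcal/mol, a shift of +0.3 kcal/mol. Over 167 counted steps of this class, the median shift is +1.3 kcal/mol, with eight of ten between 0.0 kcal/mol and +1.8 kcal/mol; this step, one of those counted, lies inside that span. For a further step of this class, the reaction energy at ωB97M-V/def2-TZVP is estimated as the one at B3LYP-D3(BJ)/def2-SVP plus 1.3 kcal/mol, allowing 1.3 kcal/mol, that span's farthest reach from its median; the margin tells how well the one level can stand in for the other in this class, not how accurate either is. Applied to this step, the rule turns 32.7 kcal/mol into 34.0 kcal/mol (plus 1.3 kcal/mol), against 33.0 kcal/mol at ωB97M-V/def2-TZVP; 1.0 kcal/mol apart, inside the margin.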